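The forecaster thought of the alkyne straight away on seeing the two structures. The step as drawn is `C1CC1[N+:6](=[CH2:3])[O-:4].CCC[C:9]#[C:2]C>>CCC[C:9]1=[C:2](C)[O:4][N:6](C2CC2)[CH2:3]1`. As drawn, from left to right, this step is a 1,3-dipolar cycloaddition of a nitrone to an alkyne. Partner A is `[CH2:3]=[N+:6]([O-:4])C1CC1`, which bears C3, O4 and N6, and partner B is `C[C:2]#[C:9]CCC`, which bears C2 and C9.

Reading the drawing the way a bench chemist reads any scheme, C9 bears the propyl chain, C2 bears the methyl group, and the cyclopropyl ring is attached to N6. Two bonds form, C3-C9 and O4-C2, and they close a ring of five atoms: O4, N6, C3, C9 and C2. C3-N6 drops to a single bond. C9-C2 is drawn triple in partner B and double in the ring.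

The forecaster reasoned that a linear alkyne would have to bend on its way into the ring. It argued that an alkyne with only alkyl groups would lack an electron-withdrawing group to help the new bonds along. The forecaster thought that the cyclopropyl group on nitrogen would give no help either. From these points it guessed a number for the barrier.

For the shape at the top of the climb, the forecaster reasoned that the carbon end of partner A would be the softer end and would overlap better. It guessed a distance for C3-C9 and a somewhat greater distance for O4-C2. The forecaster expected both distances to stay well away from their product values. It expected the alkyne to be only moderately bent at that point. The forecaster concluded that the transition state would be early.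

A synthetic chemist wants the geometry first, so start with the carbon end. The optimised saddle point has a C3-C9 distance of 2.13 Å at the transition state, and the forecast of 2.20 Å for C3-C9 turned out 0.07 Å too long, which counts as a hit. On the oxygen side of the ring, the structure has an O4-C2 distance of 2.19 Å, and the forecast of 2.32 Å for O4-C2 turned out 0.13 Å too long, which counts as a hit. The finished ring has a C3-C9 distance of 1.51 Å at the product end of the path and an O4-C2 distance of 1.38 Å. In the calculation, the path has a single stage.

The next question is how far each bond has travelled on the way to the ring. By bond order is meant the Wiberg bond order in the IAO basis, by charge the IAO charge, at B3LYP-D3(BJ)/def2-SVP. The two new bonds appear with C3-C9 with a bond order of 0.37 at the transition state and O4-C2 with a bond order of 0.28. Among the bonds already present in the partners, the same structure has C3-N6 with a bond order of 1.37, C9-C2 with a bond order of 2.41 and N6-O4 with a bond order of 1.23. C3-C9 has covered 37% of the way to its product bond order, and O4-C2 has covered 27% of the way to its product bond order. On average the two forming bonds stand at 32% of their change in bond order. As for where the top of the climb stands along the path, the blind forecast that the transition state would be early holds: the transition state is early.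

That leaves the cost of the step, which is the number a chemist planning a reaction looks for. The level is ωB97M-V/def2-TZVP//B3LYP-D3(BJ)/def2-SVP in the gas phase, the energies are given in electronic energy and a barrier is counted from the separated molecules, unless something else is named. Both partners have to change shape to reach the saddle point. The electronic distortion energy of partner B at B3LYP-D3(BJ)/def2-SVP in the gas phase, 11.7 kcal/mol, is smaller than that of partner A, 13.1 kcal/mol. Once in that shape, the two partners meet with an electronic interaction energy of -13.8 kcal/mol between the two distorted partners at the transition state at B3LYP-D3(BJ)/def2-SVP in the gas phase. Turning to the frontier orbitals, the gap from the HOMO of partner A to the LUMO of partner B at B3LYP-D3(BJ)/def2-SVP, 7.4 eV, is larger than the gap from the HOMO of partner B to the LUMO of partner A at B3LYP-D3(BJ)/def2-SVP, 6.0 eV. The whole step, from the two starting molecules to the ring, comes out with a -50.6 kcal/mol reaction energy at ωB97M-V/def2-TZVP//B3LYP-D3(BJ)/def2-SVP in the gas phase, in electronic energy, between the separate, relaxed molecules of the two sides.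

Now the climb itself. The method behind the geometries gives a 10.9 kcal/mol barrier at B3LYP-D3(BJ)/def2-SVP in the gas phase, in electronic energy, above the separated molecules. The main energy method gives a 15.6 kcal/mol barrier at ωB97M-V/def2-TZVP//B3LYP-D3(BJ)/def2-SVP in the gas phase, in electronic energy, above the separated molecules, and the blind forecast of 18.5 kcal/mol for the barrier in electronic energy above the separated molecules at ωB97M-V/def2-TZVP//B3LYP-D3(BJ)/def2-SVP in the gas phase turned out 2.9 kcal/mol too high.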